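`FC(F)(F)[C:9]([CH:3]=[CH2:6])=[CH2:1].C1CC1[CH:8]=[O:5]`

The question is how high the barrier of this cycloaddition stands across seven members that differ in the group on C9, and which other quantity changes along with it.

The group that varies sits on C9, the inner diene carbon that is bonded to the methylene end C1 and to C3, and C3 in turn carries the methylene end C6. That group is attached to neither C1 nor C6, the two diene atoms that take up new bonds. In the partner `[O:5]=[CH:8]C1CC1`, shared by all seven members, a cyclopropyl group sits on the carbonyl carbon C8, which is double-bonded to O5. As drawn, the dienes are `C=CC(=C)C(F)(F)F`, `C=CC(=C)Cl`, `C=CC(=C)C#N`, `C=CC(=C)F`, `C=CC(=C)Br`, `C=CC(=C)C` and `C=CC(=C)C=O`. For the trifluoromethyl member the whole step reads `FC(F)(F)[C:9]([CH:3]=[CH2:6])=[CH2:1].C1CC1[CH:8]=[O:5]>>FC(F)(F)[C:9]1=[CH:3][CH2:6][C@@H:8](C2CC2)[O:5][CH2:1]1`. Two bonds form in every member, C6-C8 and C1-O5. C3-C9 rises to a double bond, while C6-C3, C9-C1 and C8-O5 each drop to a single bond. The reacting atoms C1, C9, C3, C6, C8 and O5 form a ring of six atoms at the transition state.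

The members fall into three groups as drawn. The fluoro, chloro and bromo members carry one halogen atom on C9. The methyl and trifluoromethyl members carry a saturated carbon on C9, with three hydrogens in one and three fluorines in the other. The cyano and formyl members join C9 to a carbon that holds a multiple bond to nitrogen or to oxygen.

The forecaster reasoned that the diene would feed electron density into the carbonyl carbon and that the C1, C9, C3 fragment would become electron-poor at the transition state. It reasoned that the barrier would follow how well the group on C9 could bear positive character there. The forecaster expected that the methyl group would give the lowest barrier because a pure donor would stabilise the developing charge. The forecaster expected that the fluoro group would come next because its lone pair could donate into the neighbouring centre. The forecaster expected that the chloro group and then the bromo group would stand above fluoro because both would donate less well through their lone pairs. The forecaster expected that the trifluoromethyl group would stand well above these three because it would withdraw strongly and would offer no lone pair. The cyano group was expected to stand above that because it would pull density out of the diene. The forecaster expected that the formyl group would give the highest barrier because it would oppose positive character on C9 most strongly.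

For the calculation, what follows is electronic energy at ωB97M-V/def2-TZVP on geometries from B3LYP-D3(BJ)/def2-SVP in the gas phase wherever nothing else is named, with each barrier counted from the separated molecules. The quantity to take up next is the reaction energy of each member. The trifluoromethyl group, with its three fluorines, comes with a reaction energy of -26.9 kcal/mol in electronic energy between the separate, relaxed molecules of the two sides at ωB97M-V/def2-TZVP//B3LYP-D3(BJ)/def2-SVP in the gas phase for the trifluoromethyl member. With chlorine on C9 the calculation finds a reaction energy of -25.2 kcal/mol in electronic energy between the separate, relaxed molecules of the two sides at ωB97M-V/def2-TZVP//B3LYP-D3(BJ)/def2-SVP in the gas phase for the chloro member. The ring closure of the cyano diene carries a reaction energy of -25.9 kcal/mol in electronic energy between the separate, relaxed molecules of the two sides at ωB97M-V/def2-TZVP//B3LYP-D3(BJ)/def2-SVP in the gas phase for the cyano member. Fluorine joined directly to C9 goes with a reaction energy of -23.0 kcal/mol in electronic energy between the separate, relaxed molecules of the two sides at ωB97M-V/def2-TZVP//B3LYP-D3(BJ)/def2-SVP in the gas phase for the fluoro member. Next stands a reaction energy of -25.5 kcal/mol in electronic energy between the separate, relaxed molecules of the two sides at ωB97M-V/def2-TZVP//B3LYP-D3(BJ)/def2-SVP in the gas phase for the bromo member. The saturated carbon with its three hydrogens comes with a reaction energy of -24.7 kcal/mol in electronic energy between the separate, relaxed molecules of the two sides at ωB97M-V/def2-TZVP//B3LYP-D3(BJ)/def2-SVP in the gas phase for the methyl member. Set beside these is a reaction energy of -28.3 kcal/mol in electronic energy between the separate, relaxed molecules of the two sides at ωB97M-V/def2-TZVP//B3LYP-D3(BJ)/def2-SVP in the gas phase for the formyl member.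

Across the series the barrier in electronic energy above the separated molecules at ωB97M-V/def2-TZVP//B3LYP-D3(BJ)/def2-SVP in the gas phase goes up as the reaction energy in electronic energy between the separate, relaxed molecules of the two sides at ωB97M-V/def2-TZVP//B3LYP-D3(BJ)/def2-SVP in the gas phase goes up. In numbers, a line through the 7 members gives the barrier in electronic energy above the separated molecules at ωB97M-V/def2-TZVP//B3LYP-D3(BJ)/def2-SVP in the gas phase a slope of 1.6 kcal/mol per kcal/mol against the reaction energy in electronic energy between the separate, relaxed molecules of the two sides at ωB97M-V/def2-TZVP//B3LYP-D3(BJ)/def2-SVP in the gas phase, with r squared 0.94 and a scatter of 0.6 kcal/mol. As a test of that line, a line against the reaction energy in electronic energy between the separate, relaxed molecules of the two sides at ωB97M-V/def2-TZVP//B3LYP-D3(BJ)/def2-SVP in the gas phase that was fitted without the formyl member puts the barrier in electronic energy above the separated molecules at ωB97M-V/def2-TZVP//B3LYP-D3(BJ)/def2-SVP in the gas phase of that member at 25.8 kcal/mol, which came out 0.3 kcal/mol too high.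

The blind forecast that the barriers would rise in the order the methyl member, the fluoro member, the chloro member, the bromo member, the trifluoromethyl member, the cyano member and the formyl member does not hold: in rising order of the barrier in electronic energy above the separated molecules at ωB97M-V/def2-TZVP//B3LYP-D3(BJ)/def2-SVP in the gas phase: the formyl member, 25.5 kcal/mol; the trifluoromethyl member, 27.8 kcal/mol, and the cyano member, 28.4 kcal/mol, about the same; the bromo member, 30.8 kcal/mol, and the chloro member, 31.3 kcal/mol, and the methyl member, 31.6 kcal/mol, about the same; the fluoro member, 33.5 kcal/mol. The computed span is a range of 8.0 kcal/mol between the lowest and the highest value of the barrier in electronic energy above the separated molecules at ωB97M-V/def2-TZVP//B3LYP-D3(BJ)/def2-SVP in the gas phase in the series. Beside it stands a range of 7.7 kcal/mol between the lowest and the highest value of the barrier in electronic energy above the separated molecules at B3LYP-D3(BJ)/def2-SVP in the gas phase in the series.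

Does the reaction energy go along with the barrier here?

Among the seven members, in every pair that differs in both, the lower barrier in electronic energy above the separated molecules at ωB97M-V/def2-TZVP//B3LYP-D3(BJ)/def2-SVP in the gas phase goes with the lower reaction energy between the separate, relaxed molecules of the two sides; in two further pairs the barrier differs though the reaction energy does not.

Now the distances at the transition state. In rising order of the length of C1-O5 at the transition state: the cyano member, 1.89 Å, and the formyl member, 1.89 Å, about the same; the trifluoromethyl member, 1.93 Å; the bromo member, 1.97 Å, and the chloro member, 1.97 Å, and the fluoro member, 1.99 Å, and the methyl member, 2.00 Å, about the same. Does the C1-O5 distance go along with the barrier?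

Among the seven members, in every pair that differs in both, the lower barrier in electronic energy above the separated molecules at ωB97M-V/def2-TZVP//B3LYP-D3(BJ)/def2-SVP in the gas phase goes with the shorter C1-O5 distance at the transition state; in four further pairs the barrier differs though that distance does not.

The other new bond comes next. The optimised structures have a C6-C8 distance of 2.12 Å at the transition state of the trifluoromethyl member, a C6-C8 distance of 2.09 Å at the transition state of the chloro member and a C6-C8 distance of 2.19 Å at the transition state of the cyano member. Three further structures show a C6-C8 distance of 2.07 Å at the transition state of the fluoro member, a C6-C8 distance of 2.10 Å at the transition state of the bromo member and a C6-C8 distance of 2.09 Å at the transition state of the methyl member. The formyl member has a C6-C8 distance of 2.18 Å at the transition state of the formyl member. Does the C6-C8 distance go along with the barrier?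

Among the seven members, in every pair that differs in both, the lower barrier in electronic energy above the separated molecules at ωB97M-V/def2-TZVP//B3LYP-D3(BJ)/def2-SVP in the gas phase goes with the longer C6-C8 distance at the transition state; in seven further pairs the barrier differs though that distance does not.

For the changes in the bonds, the bond orders are of Wiberg's kind, in the IAO basis, at B3LYP-D3(BJ)/def2-SVP. Take the two members whose group joins C9 through a carbon with a multiple bond. C6-C8 stands at 38% of its change in bond order at the transition state of the cyano member, and C1-O5 stands at 44% of its change in bond order. C6-C8 stands at 39% of its change in bond order at the transition state of the formyl member, and C1-O5 stands at 45% of its change in bond order. Then come the methyl member and the fluoro member. C6-C8 stands at 45% of its change in bond order at the transition state of the methyl member, and C1-O5 stands at 38% of its change in bond order. C6-C8 stands at 46% of its change in bond order at the transition state of the fluoro member, and C1-O5 stands at 40% of its change in bond order. The three members that remain have a fact in common. C6-C8 and C1-O5 are about equally far along at the transition state of the trifluoromethyl member. At the transition state of the chloro member, C6-C8 and C1-O5 are about equally far along, and at the transition state of the bromo member, C6-C8 and C1-O5 are about equally far along. For the position of the saddle point on the path, the transition state is central in all seven members.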